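`Fc1c(F)c(F)c([C:3]([CH:1]=[C:9]=[O:10])=[O:6])c(F)c1F.CO[C:8]#[CH:4]>>CO[c:8]1[o:6][c:3](-c2c(F)c(F)c(F)c(F)c2F)[cH:1][c:9](=[O:10])[cH:4]1`

`Fc1ccccc1[C:3]([CH:1]=[C:9]=[O:10])=[O:6].CO[C:8]#[CH:4]>>CO[c:8]1[o:6][c:3](-c2ccccc2F)[cH:1][c:9](=[O:10])[cH:4]1`

As drawn, from left to right, either reaction is a [4+2] cycloaddition of an alpha-oxoketene with an alkyne to a 4H-pyran-4-one.

The pentafluorophenyl member and the 2-fluorophenyl member differ in one place: the aryl group on C3. In the pentafluorophenyl member that ring carries five fluorines, one on every carbon that is not joined to C3. In the 2-fluorophenyl member it carries a single fluorine, on a ring carbon right next to the one joined to C3.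

Everything else is common to both members. One partner is the ketene: C3 is a ketone carbon, double-bonded to O6, and it is joined to C1 of the ketene chain C1, C9, O10. The other partner is an alkyne: C8 carries a methoxy group and C4 carries a hydrogen.

Two bonds form: O6-C8 and C9-C4. No bond breaks as drawn. O6-C3 drops to a single bond, C3-C1 rises to a double bond, C1-C9 drops to a single bond, and the triple bond C8-C4 ends as a double bond.

The aryl group sits on C3, an atom that forms no new bond. C3 is directly next to O6, which gains a bond, and it lies two bonds from C9, which gains the other.

Each product is a six-membered ring holding one oxygen, with a ketone carbon across the ring from that oxygen. One carbon beside the ring oxygen carries the methoxy group, and the other carries the aryl group.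

The geometries come from B3LYP-D3(BJ)/def2-SVP for both levels; a barrier means, for both members, the height above the separated molecules; gaps of 1.0 kcal/mol or less are left uncalled; every barrier below is an electronic energy in the gas phase.

At M06-2X/def2-TZVP, the pentafluorophenyl member has a barrier of 8.1 kcal/mol and the 2-fluorophenyl member one of 10.9 kcal/mol; the gap is 2.8 kcal/mol, and the lower barrier is the pentafluorophenyl member's.

At ωB97M-V/def2-TZVP one finds a barrier of 7.7 kcal/mol for the pentafluorophenyl member and of 10.7 kcal/mol for the 2-fluorophenyl member, a gap of 3.0 kcal/mol with the pentafluorophenyl member as the lower.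

Between M06-2X/def2-TZVP and ωB97M-V/def2-TZVP the two barriers move by -0.4 kcal/mol (the pentafluorophenyl member) and -0.2 kcal/mol (the 2-fluorophenyl member); the gap between the two, counted as the 2-fluorophenyl member's barrier less the pentafluorophenyl member's, changes from +2.8 kcal/mol to +3.0 kcal/mol, by 0.2 kcal/mol.

Over 333 counted pairs, made of 229 reactions of this class, barriers move by 0.9 kcal/mol in the median, gaps by 0.3 kcal/mol, each taken without its sign; in eight of ten pairs the gap moves by 0.5 kcal/mol at most; the order that is called at M06-2X/def2-TZVP, in 231 pairs, stands at ωB97M-V/def2-TZVP in 212, is turned round in none and is too close to call in 19; this pair is one of those counted.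

As for a further pair of this class, the gap at M06-2X/def2-TZVP stands for the gap at ωB97M-V/def2-TZVP, give or take 0.5 kcal/mol in eight cases of ten; the barriers themselves move at least twice as far: 0.9 kcal/mol in the median against 0.3 kcal/mol; these numbers are on the change of level alone, not on how true either level is.

The gap of this pair moves by 0.2 kcal/mol, which lies within the 0.5 kcal/mol that covers eight cases of ten; and the order stands: the lower barrier is the pentafluorophenyl member's at M06-2X/def2-TZVP and at ωB97M-V/def2-TZVP.

How often such an estimate holds was counted on some computed cases of the class; for further cases it may hold less often.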